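`CC(=O)[N-:8]/[N+:4](C)=[N:5]/C.CC(=O)O[CH:7]=[CH2:3]>>CC(=O)O[C@H:7]1[N:5](C)[N:4](C)[N:8](C(C)=O)[CH2:3]1`

`C/[N:5]=[N+:4](\C)[N-:8]C(=O)C(F)(F)F.CC(=O)O[CH:7]=[CH2:3]>>CC(=O)O[C@H:7]1[N:5](C)[N:4](C)[N:8](C(=O)C(F)(F)F)[CH2:3]1`

Taken from left to right as drawn, each of the two reactions is a 1,3-dipolar cycloaddition of an azimine to an alkene.

The one change between the two reactions is the acyl group on N8: the acetyl member carries an acetyl group there and the trifluoroacetyl member a trifluoroacetyl group, with three fluorines in place of the three hydrogens of the acetyl methyl group. On the left-hand side of each reaction stand two molecules. One is an azimine, a chain of the nitrogens N5, N4 and N8, with a methyl group on N5 and on N4, a positive formal charge on N4 and a negative formal charge on N8. The other is an alkene with the double bond between C7 and C3 and an acetoxy group on C7. On the right-hand side stands one molecule, built on a five-membered ring of N5, N4, N8, C3 and C7. In both members two bonds form, N5-C7 and N8-C3, and these close the ring. N5-N4 drops to a single bond, and C7-C3 drops to a single bond. The formal charges on N4 and N8 are gone. On the left-hand side the varied group sits on N8, the charged end of the azimine; on the right-hand side it sits on N8 as a ring atom bonded to C3. Either way its carbonyl carbon is attached directly to an atom that gains a new bond, and that carbonyl carbon lies between N8 and the carbon bearing the fluorines or hydrogens.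

The structures of reactants and products were optimised once, at B3LYP-D3(BJ)/def2-SVP, and their harmonic frequencies come from that level too; which member has the lower, that is the more negative, reaction energy is said only for differences above 1.0 kcal/mol; the reaction energies compared come from the single level B3LYP-D3(BJ)/def2-SVP, for the gas phase; for both members the reaction energy is taken between the separate, relaxed molecules of the two sides, right-hand side less left-hand side; in the free energies the temperature is 298.15 K and each molecule is an ideal gas at 1 atm; two molecules end as one in both reactions: translation and rotation are given up for vibration, a loss of entropy that the free energy counts and the electronic energy does not. In electronic energy the reaction energy of the acetyl member is -53.5 kcal/mol and that of the trifluoroacetyl member -48.1 kcal/mol; the acetyl member's reaction energy is the lower of the two, by 5.4 kcal/mol. Taken in free energy, the reaction energy is -34.0 kcal/mol in the acetyl member's case and -29.1 kcal/mol in the trifluoroacetyl member's; the acetyl member's reaction energy is the lower of the two, by 4.9 kcal/mol. The difference, the trifluoroacetyl member's reaction energy less the acetyl member's, is what a formal exchange would cost or give: the trifluoroacetyl member's reaction forwards together with the acetyl member's backwards. On going from electronic energy to free energy the reaction energy of the acetyl member shifts by +19.5 kcal/mol, the one of the trifluoroacetyl member by +19.0 kcal/mol; the difference was +5.4 kcal/mol and becomes +4.9 kcal/mol: a change of 0.5 kcal/mol. In this class, where 300 pairs of 222 reactions are counted, a reaction energy shifts by 19.1 kcal/mol in the median, a difference by 0.6 kcal/mol (sizes only); eight in ten differences change by 1.0 kcal/mol at most; 235 pairs can be ranked in electronic energy, and in free energy the ranking is unchanged in 219, reversed in none and lost, as too close, in 16; the pairs counted for the class include this pair. In the case of one more pair from this class, carry the difference in electronic energy over unchanged; eight times out of ten the difference in free energy lies within 1.0 kcal/mol of that; the ranking is kept in 219 of 235 ranked pairs; a difference changes by 0.6 kcal/mol in the median, a reaction energy on its own shifts by 19.1 kcal/mol: at least twice as much; whether the harmonic treatment is right in itself, these counts do not say. This pair's own difference changes by 0.5 kcal/mol between the two settings, within the rule's 1.0 kcal/mol; the ranking is the same both times: the acetyl member lies lower in electronic energy and in free energy.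

How often such an estimate holds was counted on some computed cases of the class; for further cases it may hold less often.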